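Let us begin with what the forecaster could see, and what not. It had the drawn structures, the list of bonds that change, the level and the medium. It had no number from the calculation. On the board, partner A is `[CH2-:8][N+:9]#[C:4]CC`, which bears C4, C8 and N9, and partner B is `C[C:2]#[C:7]Br`, which bears C2 and C7. Read off the drawing, C8 is a methylene carbon with a formal negative charge, N9 next to it has the formal positive charge, and C4 is triply bonded to N9 and holds an ethyl group. In the other molecule C7 holds the bromine and C2 holds a methyl group. C4-C2 forms and C8-C7 forms, so a five-membered ring closes, as drawn in `CCC1=NCC(Br)=C1C`.

Now the reasoning from the structures alone. The forecaster reasoned that partner A is a very nucleophilic and poorly stabilised dipole, and that its filled frontier orbital should lie close to the empty orbital of the alkyne. The barrier should therefore be low, in the forecaster's view, even with an alkyne that it judged to be only weakly activated. The forecaster thought that the bromine would pull electron density toward C7 and that the methyl group would donate weakly at C2. It reasoned that C8 carries a large share of the negative charge and would lead the attack on C7. The contact between C8 and C7 was therefore expected to be distinctly the shorter of the two, with the other side of the ring expected to be only beginning to close. The forecaster argued that turning a triple bond and a charge-separated dipole into two sigma bonds and a neutral ring should release a great deal of energy. From that it expected a transition state lying early on the path, with both new contacts still long.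

We turn to the computed saddle point and take the geometry side by side. On the side of the ethyl and methyl groups, the optimised structure has C4-C2 measuring 2.55 Å at the transition state. For this distance, the forecast of 2.55 Å for C4-C2 came out exactly right, which counts as a hit. On the methylene and bromine side we find C8-C7 measuring 2.50 Å. The forecast of 2.25 Å for C8-C7 came out 0.25 Å too short.

Next we ask how much bonding these distances carry. A word on terms: by bond order is meant the Wiberg bond order in the IAO basis, by charge the IAO charge, at B3LYP-D3(BJ)/def2-SVP. At the saddle point, the bond order of C4-C2 at the transition state, 0.17, and that of C8-C7, 0.18, are about the same. Set against the finished ring, on average the two forming bonds stand at 17% of their change in bond order at the transition state. The alkyne bond keeps a bond order of 2.59 for C2-C7. As for where the saddle point sits on the path, the blind forecast that the transition state would be early holds: this is an early transition state.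

What remains is the height of the climb. The convention comes in here: unless something else is named, an energy here is an electronic energy at B3LYP-D3(BJ)/def2-TZVP on geometries from B3LYP-D3(BJ)/def2-SVP in the gas phase, and a barrier is counted from the separated molecules. For the whole reaction the calculation gives a reaction energy in electronic energy between the separate, relaxed molecules of the two sides at B3LYP-D3(BJ)/def2-TZVP//B3LYP-D3(BJ)/def2-SVP in the gas phase that comes to -94.1 kcal/mol. For the climb itself we obtain a 7.4 kcal/mol barrier in electronic energy above the separated molecules at B3LYP-D3(BJ)/def2-TZVP//B3LYP-D3(BJ)/def2-SVP in the gas phase. On that height, the blind forecast of 9.0 kcal/mol for the barrier in electronic energy above the separated molecules at B3LYP-D3(BJ)/def2-TZVP//B3LYP-D3(BJ)/def2-SVP in the gas phase came out 1.6 kcal/mol too high, which counts as a hit. B3LYP-D3(BJ)/def2-TZVP puts this step's reaction energy too high: on the same geometries ωB97M-V/def2-TZVP gives -102.9 kcal/mol.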